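Both paths begin from the same pair of molecules, and a sceptic wants that pair on the table: the diene `C1CC12[CH:2]=[CH:1][CH:5]=[CH:9]2` and its partner, the thioketone `C[C:6](c1ccccc1)=[S:7]`. What does the drawing show? The diene is a five-membered ring whose saturated carbon also belongs to a three-membered ring, and its two end carbons, C2 and C9, both stand next to that shared carbon. The partner carries a methyl group and a phenyl group on C6, with S7 doubly bonded to it.

The reaction as drawn is `C1CC12[CH:2]=[CH:1][CH:5]=[CH:9]2.C[C:6](c1ccccc1)=[S:7]>>C[C@@:6]1(c2ccccc2)[C@H:2]2C3(CC3)[C@H:9]([CH:5]=[CH:1]2)[S:7]1`. Two bonds form, C2-C6 and C9-S7, and at the transition state the reacting atoms make a ring of six atoms. C6-S7 drops to a single bond, C2-C1 and C5-C9 drop to single bonds, and C1-C5 rises to a double bond.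

Where, then, is the fork, if both paths make the same bonds? It lies in the name: one path goes endo, to `C[C@:6]1(c2ccccc2)[S:7][C@H:9]2[CH:5]=[CH:1][C@@H:2]1C21CC1`, and the other goes exo, to `C[C@:6]1(c2ccccc2)[S:7][C@@H:9]2[CH:5]=[CH:1][C@H:2]1C21CC1`. Read atom by atom, these two products have the same connections and differ in the configuration at C2 and C9.

Three things have to be known before anything can be said about the two paths. How long are the forming bonds at each transition state? How far have those bonds come? And how high is each barrier?

Start with the endo path, whose saddle point shows C2-C6 at 2.31 Å and C9-S7 at 2.33 Å at the endo transition state. Length is one measure, and bond order is the other. By bond order is meant the Wiberg bond order in the IAO basis, at B3LYP-D3(BJ)/def2-SVP. How far have the bonds come on this path? Here on average the two forming bonds stand at 42% of their change in bond order at the endo transition state. The exo path needs the same two checks. Its saddle point shows C2-C6 at 2.27 Å and C9-S7 at 2.38 Å at the exo transition state, and on average the two forming bonds stand at 42% of their change in bond order.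

Now the energies, and a sceptic asks what exactly is being counted. The setting, unless another is named: electronic energy, ωB97M-V/def2-TZVP//B3LYP-D3(BJ)/def2-SVP, the gas phase, with a barrier measured from the separated molecules. How high is each barrier? In the calculation, the barrier in electronic energy above the separated molecules at ωB97M-V/def2-TZVP//B3LYP-D3(BJ)/def2-SVP in the gas phase on the endo path, 10.4 kcal/mol, and that on the exo path, 10.3 kcal/mol, are about the same. What is the gap between them? Put as a difference, the barrier in electronic energy above the separated molecules at ωB97M-V/def2-TZVP//B3LYP-D3(BJ)/def2-SVP in the gas phase of the exo path and that of the endo path lie 0.1 kcal/mol apart, which counts as about the same. What verdict can be given on that? The exo path and the endo path lie too close to name a winner. Do the products tell the paths apart? For the overall step, the reaction energy in electronic energy between the separate, relaxed molecules of the two sides at ωB97M-V/def2-TZVP//B3LYP-D3(BJ)/def2-SVP in the gas phase on the endo path, -22.7 kcal/mol, and that on the exo path, -23.2 kcal/mol, are about the same.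

Energy aside, what sets the two transition states apart? Take each forming bond in turn. For the carbon-carbon bond, C2-C6 at the endo transition state, 2.31 Å, is longer than that bond at the exo transition state, 2.27 Å. For the carbon-sulfur bond, C9-S7 at the exo transition state, 2.38 Å, is longer than that bond at the endo transition state, 2.33 Å. How evenly do the two bonds form? The synchronicity at the endo transition state, 0.88, is smaller than that at the exo transition state, 0.94. Where does each transition state stand along its path? The transition state is central in both paths.

One check remains: what barriers does the level of the geometries give? The barrier in electronic energy above the separated molecules at B3LYP-D3(BJ)/def2-SVP in the gas phase on the endo path, 5.7 kcal/mol, and that on the exo path, 5.4 kcal/mol, are about the same.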